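`COc1ccc([N:3]=[N+:5]=[N-:6])cc1.C/[CH:1]=[CH:8]\[N+](=O)[O-]`

How high is the barrier when this azide meets this alkene, and what does "the barrier" mean here?

Start with what is drawn. N3 carries the aryl ring, which has a methoxy group para to it, and N6 is the terminal nitrogen of the azide. On the alkene, C8 bears the nitro group and C1 bears the methyl group, and these two groups stand cis to each other. The reaction as drawn is `COc1ccc([N:3]=[N+:5]=[N-:6])cc1.C/[CH:1]=[CH:8]\[N+](=O)[O-]>>COc1ccc([N:3]2[N:5]=[N:6][C@@H:1](C)[C@H:8]2[N+](=O)[O-])cc1`. The step drawn here, read from left to right, is a 1,3-dipolar cycloaddition of an azide to an alkene. N3-C8 forms and N6-C1 forms, while C8-C1 and N3-N5 each drop to a single bond. The product carries a five-membered ring.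

From the structures the forecaster reasoned that the methoxy group would raise the filled orbital of the azide. The nitro group should lower the empty orbital of the alkene. That narrower gap was expected to cut the barrier. The methyl group on C1 should blunt the attack there a little. For the reaction energy the forecaster argued that two new bonds would replace two lost pi bonds, so the step should run strongly downhill. The cis methyl and nitro groups in the product should temper that gain.

Now for the numbers. Here the level is ωB97M-V/def2-TZVP//B3LYP-D3(BJ)/def2-SVP in the gas phase, energies are told in electronic energy and a barrier is measured from the separated molecules, save where something else is named. On that footing the calculation arrives at a 17.4 kcal/mol barrier above the separated molecules, in electronic energy at ωB97M-V/def2-TZVP//B3LYP-D3(BJ)/def2-SVP in the gas phase. The blind forecast of 14.0 kcal/mol for the barrier in electronic energy above the separated molecules at ωB97M-V/def2-TZVP//B3LYP-D3(BJ)/def2-SVP in the gas phase turned out 3.4 kcal/mol too low.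

So far the count began at the separated molecules. The two partners also form a complex, and that minimum at the reactant end of the path is a second starting point. Counted from it, the step shows a 22.7 kcal/mol barrier above the complex of the two partners, in electronic energy at ωB97M-V/def2-TZVP//B3LYP-D3(BJ)/def2-SVP in the gas phase. The distance between the two zeros can also be read at the level used for the geometries. Counted from the complex of the two partners the barrier in electronic energy at B3LYP-D3(BJ)/def2-SVP in the gas phase is 7.7 kcal/mol higher than counted from the separated molecules. One caution: in a basis of this size each partner borrows the other's basis functions once the two are close, which lowers the complex and the transition state by a few kcal/mol against the separated molecules (basis-set superposition).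

Next keep every geometry fixed and change the method alone. On the geometries optimised at B3LYP-D3(BJ)/def2-SVP, the saddle point's and those of the minima on both sides, the barrier in electronic energy above the separated molecules in the gas phase comes to 10.8 kcal/mol at B3LYP-D3(BJ)/def2-SVP, 9.3 kcal/mol at B3LYP-D3(BJ)/6-31G(d), 15.1 kcal/mol at B3LYP-D3(BJ)/def2-TZVP, 19.7 kcal/mol at M06-2X/def2-TZVP and 17.4 kcal/mol at ωB97M-V/def2-TZVP. Each entry can be set against the geometry's own level. In electronic energy in the gas phase, the change from B3LYP-D3(BJ)/def2-SVP to B3LYP-D3(BJ)/6-31G(d)//B3LYP-D3(BJ)/def2-SVP lowers the barrier, counted from the separated molecules, by 1.5 kcal/mol. Staying with the same functional, in electronic energy in the gas phase, the change from B3LYP-D3(BJ)/def2-SVP to B3LYP-D3(BJ)/def2-TZVP//B3LYP-D3(BJ)/def2-SVP raises the barrier, counted from the separated molecules, by 4.3 kcal/mol. Changing the functional as well, in electronic energy in the gas phase, the change from B3LYP-D3(BJ)/def2-SVP to M06-2X/def2-TZVP//B3LYP-D3(BJ)/def2-SVP raises the barrier, counted from the separated molecules, by 8.9 kcal/mol.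

Last comes the medium. At B3LYP-D3(BJ)/def2-SVP, in electronic energy, a conductor-like polarizable continuum model of toluene in place of the gas phase moves the barrier, counted from the separated molecules, by 0.9 kcal/mol: the two values count as about the same, and at B3LYP-D3(BJ)/def2-SVP, in electronic energy, the SMD (solvation model based on density) continuum model of toluene in place of the gas phase moves the barrier, counted from the separated molecules, by 0.3 kcal/mol: the two values count as about the same. At B3LYP-D3(BJ)/def2-SVP, in electronic energy, a conductor-like polarizable continuum model of acetonitrile in place of the gas phase raises the barrier, counted from the separated molecules, by 1.5 kcal/mol, and at B3LYP-D3(BJ)/def2-SVP, in electronic energy, the SMD (solvation model based on density) continuum model of acetonitrile in place of the gas phase moves the barrier, counted from the separated molecules, by 0.5 kcal/mol: the two values count as about the same.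

Where does the step lead? The path has a reaction energy of -28.4 kcal/mol between the minima at the two ends of the path, in electronic energy at ωB97M-V/def2-TZVP//B3LYP-D3(BJ)/def2-SVP in the gas phase. The two sides have a reaction energy of -33.8 kcal/mol between the separate, relaxed molecules of the two sides, in electronic energy at ωB97M-V/def2-TZVP//B3LYP-D3(BJ)/def2-SVP in the gas phase. The geometry's own level has a reaction energy of -21.8 kcal/mol between the minima at the two ends of the path, in electronic energy at B3LYP-D3(BJ)/def2-SVP in the gas phase. The blind forecast of -27.0 kcal/mol for the reaction energy in electronic energy between the separate, relaxed molecules of the two sides at ωB97M-V/def2-TZVP//B3LYP-D3(BJ)/def2-SVP in the gas phase turned out 6.8 kcal/mol too high.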